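What would somebody think who sees only the two drawn molecules? The forecaster reasoned that a dipole with two carbon ends would add across an alkene in one act, closing a ring. The structures themselves allow this much to be read off. In `C/[N+:4]([CH2-:5])=[CH:7]\C#N.COC[CH:2]=[CH2:1]>>COC[C@H:2]1[C@H:7](C#N)[N:4](C)[CH2:5][CH2:1]1` the atoms C5 and C7 flank the positively charged N4. C5 is a methylene end drawn with the negative charge, and C7 bears the cyano group. In the alkene, C1 is a methylene end and C2 bears the methoxymethyl group. The bond C7-C2 forms and the bond C5-C1 forms, so a five-membered ring with one nitrogen closes. To fix the names: partner A is `[CH2-:5]/[N+:4](C)=[CH:7]/C#N`, which bears N4, C5 and C7, and partner B is `[CH2:1]=[CH:2]COC`, which bears C1 and C2.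

How long would each new bond be at the saddle point? The forecaster reasoned that the bare methylene end of the dipole should be its more nucleophilic carbon. It thought that the cyano group would spread charge away from the other end and should make that carbon less nucleophilic. The forecaster argued that the pairing of the two methylene ends should be the easier contact, so it expected that bond to be the shorter of the two at the saddle point. The ether oxygen was thought to change this only mildly.

How high would the barrier be? The forecaster judged that the alkene has no conjugating group to help it, so the orbital match with the dipole should be only moderate. It expected a middling barrier for a dipolar cycloaddition on those grounds.

Where on the path would the saddle point lie? The forecaster reasoned that two sigma bonds would replace two pi bonds, so the reaction should release much energy. It concluded that the transition state should therefore come early, and that both new bonds would still be long there.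

Now the calculation, one question at a time. What has to be known before anything else is whether the stationary point is a true saddle point of this ring closure. The optimised structure, of exo shape, has a single imaginary frequency of 284i cm-1. Which of the two stretches carries that motion? In the mode, of the stretching of the two forming bonds in the imaginary mode, C5-C1 makes up 70%.

Next the distances. On the cyano side the computed geometry has C7-C2 at 2.51 Å at the transition state, against C7-C2 at 1.57 Å at the product end of the path. For this contact, the blind forecast of 2.40 Å for C7-C2 at the transition state came out 0.11 Å too short, which counts as a hit. On the methylene side the same geometry shows C5-C1 at 2.38 Å, against C5-C1 at 1.55 Å at the product end of the path. The blind forecast of 2.18 Å for C5-C1 at the transition state came out 0.20 Å too short.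

A distance alone does not say what the electrons are doing, and a convention is needed for that: charges are IAO charges and bond orders are Wiberg bond orders in the IAO basis, at B3LYP-D3(BJ)/def2-SVP. Between the two molecules the analysis finds a bond order of 0.21 for C7-C2 at the transition state and a bond order of 0.28 for C5-C1. Within the alkene there remains a bond order of 1.66 for C2-C1, and within the dipole a bond order of 1.38 for C5-N4. Does charge pass between the molecules? A count over the atoms says that partner A has given up 0.08 e of charge at the transition state.

What does the climb cost? A word on conventions must stand before any energy: unless something else is named, an energy here is an electronic energy at ωB97M-V/def2-TZVP on geometries from B3LYP-D3(BJ)/def2-SVP in the gas phase, and a barrier is counted from the separated molecules. At the level of the geometries the climb can be split into parts: the 6.9 kcal/mol of electronic energy to distort partner A, the 6.2 kcal/mol of electronic energy to distort partner B and the electronic interaction energy of -13.9 kcal/mol between them add up to the barrier of -0.8 kcal/mol in electronic energy above the separated molecules at B3LYP-D3(BJ)/def2-SVP in the gas phase. The end of the path is also needed, and it comes out as a -67.8 kcal/mol reaction energy in electronic energy between the separate, relaxed molecules of the two sides at ωB97M-V/def2-TZVP//B3LYP-D3(BJ)/def2-SVP in the gas phase. With the energies refined, the calculation gives a 2.0 kcal/mol barrier in electronic energy above the separated molecules at ωB97M-V/def2-TZVP//B3LYP-D3(BJ)/def2-SVP in the gas phase. Set against that number, the blind forecast of 16.0 kcal/mol for the barrier in electronic energy above the separated molecules at ωB97M-V/def2-TZVP//B3LYP-D3(BJ)/def2-SVP in the gas phase came out 14.0 kcal/mol too high.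

The remaining question is where along the path the saddle point stands. Counted in bond order, the two forming bonds have made 25% of their change in bond order on average at the transition state. As to its place on the path, the blind forecast that the transition state would be early holds: the saddle point is early.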